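`CC(C)(C(F)(F)F)[C:1]#[CH:6].C1CO[BH:5]O1`

C6-B5 has to form, C1-H5 has to form and B5-H5 has to break in `CC(C)(C(F)(F)F)[C:1]#[CH:6].C1CO[BH:5]O1>>CC(C)(C(F)(F)F)/[CH:1]=[CH:6]/[B:5]1OCCO1`. The step drawn here, read from left to right, is a hydroboration of an alkyne by a free monomeric borane, boron and hydrogen adding to one side over four centres. The alkyne, `[CH:6]#[C:1]C(C)(C)C(F)(F)F`, is a terminal one. C6 is its end carbon and carries one hydrogen of its own. C1, the inner carbon, is bonded to a quaternary carbon that bears two methyl groups and a trifluoromethyl group. The borane, `[BH:5]1OCCO1`, is a five-membered ring of one boron, two oxygens and two methylene carbons, with both oxygens bonded to the boron. Its boron, B5, has three neighbours: those two oxygens and the hydrogen H5. In this step B5 joins the end carbon of the alkyne, and H5 joins the inner carbon. The product, `CC(C)(/[CH:1]=[CH:6]/[B:5]1OCCO1)C(F)(F)F`, has a double bond for C6-C1, which is a triple bond in the alkyne. C6 now bears B5 and its own hydrogen, and C1 bears the former H5 and the quaternary carbon, drawn trans to the boron across the double bond. Measured from the separated molecules, the two barriers share one level, B3LYP-D3(BJ)/def2-SVP, which also gave geometries and harmonic frequencies; each gas counts as ideal, 1 atm, 298.15 K; in this class two molecules meet at the saddle point. Three terms lead from the electronic barrier to the free energy of activation: zero-point energy, thermal enthalpy, and minus the temperature times the entropy, each as a change. This step's barrier is 31.4 kcal/mol in electronic energy and 43.5 kcal/mol in free energy: a correction of +12.1 kcal/mol. At the saddle point the two partners travel and tumble as one body; the free motion that is lost shows in the entropy term, +12.7 kcal/mol by itself. Among 76 steps of this class the correction runs from +10.9 kcal/mol to +14.5 kcal/mol in four cases of five, with +13.5 kcal/mol as its median; the step told here lies inside that range. A margin of 2.6 kcal/mol around the electronic barrier plus 13.5 kcal/mol took in at least four in five of these steps: keep it for a further step. Tried on this step: 31.4 kcal/mol and 13.5 kcal/mol add up to 44.9 kcal/mol; the calculation gives 43.5 kcal/mol: 1.4 kcal/mol off, inside the margin.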